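Two bonds have to break in `O=[S:8]1(=O)[CH2:6][CH:1]=[CH:3][C:4](c2ccccc2)=[CH:2][CH2:7]1>>O=[S:8]=O.c1ccc(/[C:4](=[CH:3]/[CH:1]=[CH2:6])[CH:2]=[CH2:7])cc1`: C6-S8 and C7-S8, the links from the sulfur atom S8 to the two ring carbons on either side of it. The sulfur departs with its two oxygens, and the seven-membered ring opens to a chain that keeps the phenyl group on C4. Along that chain, C6-C1, C3-C4 and C2-C7 each rise to a double bond, while C1-C3 and C4-C2 each drop to a single bond. The step drawn here, read from left to right, is a cheletropic loss of sulfur dioxide from a 2,7-dihydrothiepine 1,1-dioxide to a hexa-1,3,5-triene whose middle double bond is cis along the chain.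

How high does the saddle point of this step lie? From which minimum is that height counted, how far does the answer depend on the level of theory, and does a continuum medium move it? Barriers are counted from the reactant at its lowest located minimum; unless something else is named they are given in electronic energy, in the gas phase, at ωB97M-V/def2-TZVP//B3LYP-D3(BJ)/def2-SVP. For this ring, the calculation arrives at a barrier in electronic energy above the reactant at its lowest located minimum at ωB97M-V/def2-TZVP//B3LYP-D3(BJ)/def2-SVP in the gas phase that comes to 37.3 kcal/mol.

The reactant is one molecule, so the count involves no separated partners. The path itself starts from a minimum of its own at the reactant end. The step has a barrier in electronic energy above the minimum at the reactant end of the path at ωB97M-V/def2-TZVP//B3LYP-D3(BJ)/def2-SVP in the gas phase that comes to 37.3 kcal/mol.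

Now the level of theory, where the structures stay as they are and only the energy evaluated on them varies. The barrier in electronic energy above the reactant at its lowest located minimum in the gas phase, always with the saddle point and the minima on both sides as optimised at B3LYP-D3(BJ)/def2-SVP, comes to 20.0 kcal/mol at B3LYP-D3(BJ)/def2-SVP, 30.7 kcal/mol at M06-2X/6-311+G(d,p), 28.6 kcal/mol at PBE0-D3(BJ)/def2-SVP, 30.6 kcal/mol at ωB97X-D/def2-SVP and 37.3 kcal/mol at ωB97M-V/def2-TZVP. Each of the other evaluations can then be read against the geometry's own level. For the first of them, in electronic energy in the gas phase, the change from B3LYP-D3(BJ)/def2-SVP to M06-2X/6-311+G(d,p)//B3LYP-D3(BJ)/def2-SVP raises the barrier, counted from the reactant at its lowest located minimum, by 10.7 kcal/mol. For the second, in electronic energy in the gas phase, the change from B3LYP-D3(BJ)/def2-SVP to PBE0-D3(BJ)/def2-SVP//B3LYP-D3(BJ)/def2-SVP raises the barrier, counted from the reactant at its lowest located minimum, by 8.6 kcal/mol. For the third, in electronic energy in the gas phase, the change from B3LYP-D3(BJ)/def2-SVP to ωB97X-D/def2-SVP//B3LYP-D3(BJ)/def2-SVP raises the barrier, counted from the reactant at its lowest located minimum, by 10.6 kcal/mol.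

The medium comes last, with two continuum models for each of two solvents. For the first solvent, going from the gas phase to a conductor-like polarizable continuum model of acetonitrile at B3LYP-D3(BJ)/def2-SVP, in electronic energy, moves the barrier, counted from the reactant at its lowest located minimum, by 1.0 kcal/mol, which counts as about the same, and going from the gas phase to the SMD (solvation model based on density) continuum model of acetonitrile at B3LYP-D3(BJ)/def2-SVP, in electronic energy, raises the barrier, counted from the reactant at its lowest located minimum, by 1.1 kcal/mol. For the second solvent, going from the gas phase to a conductor-like polarizable continuum model of toluene at B3LYP-D3(BJ)/def2-SVP, in electronic energy, moves the barrier, counted from the reactant at its lowest located minimum, by 0.6 kcal/mol, which counts as about the same, and going from the gas phase to the SMD (solvation model based on density) continuum model of toluene at B3LYP-D3(BJ)/def2-SVP, in electronic energy, moves the barrier, counted from the reactant at its lowest located minimum, by 0.5 kcal/mol, which counts as about the same.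

Where does the step lead, once the sulfur has left and the chain is open? The step has a reaction energy of 13.0 kcal/mol in electronic energy between the minima at the two ends of the path at B3LYP-D3(BJ)/def2-SVP in the gas phase. It also has a reaction energy of 24.1 kcal/mol in electronic energy between the minima at the two ends of the path at ωB97M-V/def2-TZVP//B3LYP-D3(BJ)/def2-SVP in the gas phase.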